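`O=[C:1]1[O:4][CH2:7][C@H:9]1c1ccccn1>>O=[C:1]=[O:4].c1ccc([CH:9]=[CH2:7])nc1`

`O=[C:1]1[O:4][CH2:7][C@H:9]1c1ccncc1>>O=[C:1]=[O:4].c1cc([CH:9]=[CH2:7])ccn1`

Each of the two reactions drawn here, read from left to right, is a loss of carbon dioxide from a beta-lactone ([2+2] cycloreversion to an alkene).

Both reactions start from the same four-membered ring, and in both it comes apart at the same atoms. The ring consists of C1, O4, C7 and C9 in that order: C1 is the carbonyl carbon of a cyclic ester, O4 the ring oxygen, C7 a methylene carbon, and C9 a ring carbon that carries one hydrogen and a pyridine ring. In the 2-pyridyl member and the 4-pyridyl member alike, two bonds break, C9-C1 and C7-O4, and no new bond joins atoms that were apart in the reactant. C9-C7 rises to a double bond, and O4-C1 rises to a double bond. The products are carbon dioxide, built from C1, O4 and the carbonyl oxygen, and an alkene, built from C7 and C9 with the pyridine ring still attached. The one group that changes is that pyridine ring, and it sits directly on C9, an atom that loses its bond to C1. In the 2-pyridyl member, C9 is attached to the ring carbon next to the ring nitrogen; in the 4-pyridyl member, it is attached to the ring carbon opposite that nitrogen.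

Gaps of 1.0 kcal/mol or less are left uncalled; both members' barriers are counted from the reactant at its lowest located minimum; both kinds of energy are asked on one set of geometries, optimised at B3LYP-D3(BJ)/def2-SVP, with the harmonic frequencies from there; every barrier below is computed at B3LYP-D3(BJ)/def2-SVP in the gas phase; the zero-point-corrected energy is the electronic energy plus the zero-point energy of the harmonic vibrations.

In electronic energy one finds a barrier of 36.6 kcal/mol for the 2-pyridyl member and of 37.9 kcal/mol for the 4-pyridyl member; the 2-pyridyl member's is the lower by 1.3 kcal/mol.

The 2-pyridyl member's barrier stands at 34.0 kcal/mol and the 4-pyridyl member's at 35.1 kcal/mol in the zero-point-corrected energy; the gap is 1.1 kcal/mol, and the lower barrier is the 2-pyridyl member's.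

The barriers move by -2.6 kcal/mol for the 2-pyridyl member and by -2.8 kcal/mol for the 4-pyridyl member between electronic energy and the zero-point-corrected energy; with its sign, as the 4-pyridyl member's barrier less the 2-pyridyl member's, the gap reads +1.3 kcal/mol and then +1.1 kcal/mol: a move of 0.2 kcal/mol.

With 196 pairs of 106 reactions of this class counted, barriers move by 2.5 kcal/mol in the median, gaps by 0.2 kcal/mol, each taken without its sign; in eight of ten pairs the gap moves by 0.3 kcal/mol at most; among the 151 pairs with a called gap in electronic energy the order is the same in the zero-point-corrected energy for 145, the other way round for none and too close to call for 6; the count holds this pair too.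

Where a further pair of the class comes in, take the gap in electronic energy as the estimate of the gap in the zero-point-corrected energy, usually to within 0.3 kcal/mol; a single barrier is another matter: its median move, 2.5 kcal/mol, is at least twice the gap's, 0.2 kcal/mol; how true the harmonic treatment is lies outside these numbers.

For this pair the gap's move is 0.2 kcal/mol: within the 0.3 kcal/mol of eight in ten; the 2-pyridyl member has the lower barrier in electronic energy and in the zero-point-corrected energy alike: the order holds.

How often such an estimate holds was counted on some computed cases of the class; for further cases it may hold less often.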